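`N#C[C@H:2]1[C:9](=O)[CH:4]=[C:8]1OC(F)(F)F`

The bonds to be made and broken lie between C9, C2, C8 and C4 in `N#C[C@H:2]1[C:9](=O)[CH:4]=[C:8]1OC(F)(F)F>>N#C/[CH:2]=[C:8](\OC(F)(F)F)[CH:4]=[C:9]=O`. The step drawn here, read from left to right, is an electrocyclic ring opening of a cyclobutenone to a vinylketene. The reactant is a four-membered ring of C2, C9, C4 and C8, with a carbonyl group at C9 and a double bond between C4 and C8. C2 is a stereocentre and carries the cyano group and one hydrogen, C4 carries one hydrogen, and C8 carries the trifluoromethoxy group through its oxygen. C9-C2 breaks, and the ring opens between the carbonyl carbon and the carbon bearing the cyano group. C8-C2 rises to a double bond, C4-C8 drops to a single bond, and C9-C4 rises to a double bond. In the product, the cyano group on C2 and the trifluoromethoxy group on C8 are drawn cis across their double bond, and C9 is the central carbon of the ketene, doubly bonded to C4 and to oxygen. Each barrier stands above the reactant at its lowest located minimum; barriers are told in electronic energy, at B3LYP-D3(BJ)/def2-SVP; no structure was relaxed in a solvent model: each such model acts on the gas-phase geometries as they are. This step's barrier stands at 15.3 kcal/mol in the gas phase and at 15.6 kcal/mol in a conductor-like polarizable continuum model of toluene, a shift of +0.3 kcal/mol with the change of medium. Taking the 919 counted steps of the class together, the shift of the barrier has +0.8 kcal/mol as its median and +0.3 kcal/mol to +1.1 kcal/mol as the span of eight in ten; this step belongs to those counted and lies at the lower edge of that span. Turning to a further step of this class, to get the barrier in the conductor-like model of toluene, add 0.8 kcal/mol to the one in the gas phase, plus or minus 0.5 kcal/mol, the span's greatest distance from the median; that margin is on the change of medium alone; with 0.5 kcal/mol of margin on 0.8 kcal/mol, eight cases of ten share the sign of the shift, while its size runs from +0.3 kcal/mol to +1.1 kcal/mol. Carried out on this step, the rule gives 15.3 kcal/mol plus 0.8 kcal/mol, that is 16.1 kcal/mol; the barrier computed in the conductor-like model of toluene is 15.6 kcal/mol, a distance of 0.5 kcal/mol, inside the margin; had nothing been added, only 0.3 kcal/mol would lie between the two: this step is served better without the rule.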